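Notes for later, straight from the drawing, with the labels on: `O=[C:2]([CH:6]=[N+:9]=[N-:1])[CH2:3]Cc1c(F)c(F)c(F)c(F)c1F>>[N:1]#[N:9].O=[C:2]=[CH:6][CH2:3]Cc1c(F)c(F)c(F)c(F)c1F`.

As drawn, from left to right, this step is a Wolff rearrangement.

On the left, C2 is a ketone carbonyl carbon. It carries the oxygen and has two carbon neighbours, C6 and C3. C6 is the diazo carbon: it bears one hydrogen and is double-bonded to N9, and N9 is double-bonded to the terminal N1. The formal charges sit on these two nitrogens, plus on N9 and minus on N1. C3 is a methylene carbon. Beyond it stands a second methylene, and that one carries a benzene ring with fluorine on all five of its remaining positions. No bond of the ring or of the second methylene changes in this step.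

Now the bookkeeping: two bonds break and one forms. C6-N9 breaks, so N9 and N1 leave as one molecule. C3-C2 breaks, so C3 parts from the carbonyl carbon with its two hydrogens and the rest of the chain still attached. C3-C6 forms, so that same methylene ends up on the former diazo carbon, one atom along the skeleton. C2-C6 rises to a double bond. N9-N1 rises to a triple bond. The oxygen stays on C2 and the hydrogen stays on C6.

New on the right are a ketene, `O=[C:2]=[CH:6][CH2:3]Cc1c(F)c(F)c(F)c(F)c1F`, and dinitrogen, `N#N`. C2 now bears only the oxygen and C6, through two double bonds; C6 bears its hydrogen and C3; the two nitrogens carry no formal charge.

Counted from the reactant at its lowest located minimum; in this class one molecule passes through the saddle point; all at B3LYP-D3(BJ)/def2-SVP, geometries and harmonic frequencies too, as an ideal gas at 298.15 K and 1 atm.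

A Gibbs free energy of activation adds to the electronic barrier the changes in zero-point energy, thermal enthalpy and, times minus the temperature, entropy.

In electronic energy 44.7 kcal/mol, in free energy 39.0 kcal/mol: this reaction's correction comes to -5.7 kcal/mol.

By itself the entropy term is -2.5 kcal/mol: on one molecule's way to the saddle point, translation and nearly all rotation stay as they were.

104 reactions of the class are counted: their median correction is -4.9 kcal/mol, and four of five run from -5.6 kcal/mol to -3.6 kcal/mol; here it lies under that range.

What to try on a further reaction of the class: take off 4.9 kcal/mol, allow a margin of 1.3 kcal/mol; at least four cases in five stayed inside that.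

For this reaction the median correction gives 39.8 kcal/mol, the computed barrier 39.0 kcal/mol: a gap of 0.8 kcal/mol, inside the margin; the margin is the longer of that range's two sides from the median, so a reaction beyond the end nearer the median can still lie inside it.

How often such an estimate holds was counted on some computed cases of the class; for further cases it may hold less often.

With the geometries unchanged, a better level, ωB97M-V/def2-TZVP, gives this step an electronic barrier of 34.6 kcal/mol.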